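The structure first: `O=c1[nH]nc(Cc2ccc[cH:2][c:7]2[NH:3][C:4]([C:5](F)(F)F)=[O:6])c2ccccc12`. Start at the far end, at the fused ring system, where a benzene ring shares an edge with a ring holding a carbonyl, a nitrogen bearing hydrogen and a second nitrogen beside it. The ring carbon bonded to that second nitrogen carries a methylene bridge, and the bridge leads to another benzene ring. On that ring, the carbon next to the bridge point is C7, and C7 bears N3. N3 holds H3 and the acyl carbon C4. C4 in turn holds the carbonyl oxygen O6 and C5, the carbon of a trifluoromethyl group. The step is a rotation about the bond from carbon to nitrogen in an N-aryl amide. That puts C4-N3 at the centre of everything, with O6 and C5 on one end and H3 and C7 on the other. Energies and geometries were computed with the neural network potential OrbMol v2.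

The drawing leaves plenty open. Which group sits on which side of the carbonyl, and how do they pass each other? Does N3 keep its bond angles on the way over? What does C4-N3 do at the top? Does the trifluoromethyl end join in? How is the aryl ring set against N3? And how much does the crossing cost?

Sides first. C7 and H3 trade places: C7 is on the side of O6 in the first minimum, H3 in the second minimum. At the transition state C7 and H3 straddle the carbonyl plane and lean toward O6. The torsion O6-C4-N3-H3 runs from about 180° in the first minimum to 57° in the transition state and to about 0° in the second minimum. At the transition state the torsion angle O6-C4-N3-C7 comes to -67°; it is about -5° in the first minimum and about 180° in the second minimum.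

Now the nitrogen and the axis. In the first minimum the total of the bond angles around N3 is 360°, at the transition state about 330°, in the second minimum 360°. C4-N3 passes from 1.35 Å through 1.43 Å in the transition state to 1.35 Å.

Then the groups on either end. A turn about C4-C5 comes with the motion, and C4-C5 stays at 1.55 Å throughout. The twist about N3-C7 (zero when flat) goes from about 75° in the first minimum to about 85° at the saddle and to about 75° in the second minimum.

The potential was built to copy ωB97M-V/def2-TZVPD. On to the energies. Gas-phase electronic energy is meant, counted from the first minimum, except where stated. The step takes a climb of 19.1 kcal/mol in electronic energy to the saddle point and comes with a barrier of 19.1 kcal/mol in free energy at 298 K, Grimme's treatment of low modes. One initial conformer stands behind the barrier. My notes also list 15.2 kcal/mol in electronic energy for the reverse step. The step ends 3.9 kcal/mol above its start in electronic energy. In free energy at 298 K the end lies at 3.9 kcal/mol against the start. Just one of the two ways over the top was computed.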